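`Fc1ccc([C:5]#[N+:1][CH2-:2])cc1.c1cc(C[C:4]#[CH:8])co1`

A para-fluorophenyl ring sits on C5 and a methylene group carrying a furan ring sits on C4 in the step drawn as `Fc1ccc([C:5]#[N+:1][CH2-:2])cc1.c1cc(C[C:4]#[CH:8])co1>>Fc1ccc([C:5]2=[N:1][CH2:2][CH:8]=[C:4]2Cc2ccoc2)cc1`. The step drawn here, read from left to right, is a 1,3-dipolar cycloaddition of a nitrile ylide to an alkyne. The ylide is a three-atom chain: C5 is triple-bonded to N1, N1 bears a formal positive charge, and C2, a methylene end bonded to N1, bears a formal negative charge. The alkyne is a terminal one: C4 and C8 share the triple bond, and C8 carries one hydrogen. The furan ring is attached to the methylene group on C4 through the carbon beta to the ring oxygen. The product is a neutral molecule that contains a five-membered ring of one nitrogen and four carbons. Two bonds are new on the product side: C5-C4 forms between the aryl-bearing end of the ylide and the substituted alkyne carbon, and C2-C8 forms between the methylene end of the ylide and the alkyne carbon that bears the hydrogen. No bond present on the reactant side is gone from the product. C4-C8 is a triple bond in the alkyne and a double bond in the product, and the carbon-nitrogen triple bond at C5 is likewise drawn double in the product. Neither formal charge of the ylide remains on N1 or C2. In the product ring, the aryl ring on C5 and the furan-bearing methylene group on C4 stand on neighbouring atoms, and the ring methylene C2 lies between N1 and C8. The geometries come from B3LYP-D3(BJ)/def2-SVP and stay the same at both levels; electronic energies in the gas phase are used throughout; each reaction energy is taken between the separate, relaxed molecules of the two sides. This step's reaction energy is -92.2 kcal/mol at B3LYP-D3(BJ)/def2-SVP and -86.2 kcal/mol at B3LYP-D3(BJ)/def2-TZVP; the shift is +6.0 kcal/mol. Among the 296 steps counted for this class, the median shift is +5.6 kcal/mol and eight of ten fall between +5.1 kcal/mol and +6.4 kcal/mol; among those counted, this step lies inside that span. On a further step of the class, the reaction energy at B3LYP-D3(BJ)/def2-TZVP is estimated as the one at B3LYP-D3(BJ)/def2-SVP plus 5.6 kcal/mol; the margin is 0.8 kcal/mol, that span's farthest reach from its median; such a margin covers the move from one level to the other and says nothing of the error left at the second. For this step the rule yields -92.2 kcal/mol plus 5.6 kcal/mol, that is -86.6 kcal/mol, against -86.2 kcal/mol at B3LYP-D3(BJ)/def2-TZVP; 0.4 kcal/mol apart, inside the margin. With the geometries unchanged, a better level, ωB97M-V/def2-TZVP, gives this step a reaction energy of -94.8 kcal/mol.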